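`C[Si:9](C)(C)[N:6]1CCC[C:5]1=[O:4]`

Put a group on the ring carbon right next to the carbonyl of a silylated ring: how much does that change the height of the step that moves silicon from nitrogen to oxygen?

Start with what all four members share. Each reactant is built on a five-membered ring. The ring nitrogen, N6, carries a trimethylsilyl group through Si9, and its neighbour C5 carries the carbonyl oxygen O4. The parent reaction, with its reacting atoms labelled, is `C[Si:9](C)(C)[N:6]1CCC[C:5]1=[O:4]>>C[Si:9](C)(C)[O:4][C:5]1=[N:6]CCC1`. Si9-O4 forms and Si9-N6 breaks. In the drawn product, N6-C5 rises to a double bond and C5-O4 drops to a single bond. Nothing leaves and nothing arrives: the silyl group moves within one molecule.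

What changes from member to member sits on a single atom, the ring carbon bonded to C5. That carbon is outside the set Si9, N6, C5 and O4, but it stands directly beside one of them. The hydrogen member, `C[Si](C)(C)N1CCCC1=O`, has nothing there but hydrogen. The trifluoromethyl member, `C[Si](C)(C)N1CC[C@@H](C(F)(F)F)C1=O`, has a carbon with three fluorines at that position. The trifluoroacetyl member, `C[Si](C)(C)N1CC[C@@H](C(=O)C(F)(F)F)C1=O`, puts a carbonyl between the ring and the same three-fluorine carbon. The cyanomethyl member, `C[Si](C)(C)N1CC[C@H](CC#N)C1=O`, puts a methylene between the ring and a cyano group.

Sorted as drawn, the trifluoromethyl and trifluoroacetyl members both carry fluorine, the cyanomethyl member ends in nitrogen, and the hydrogen member carries neither. The three substituted members have a stereocentre at that ring carbon, and the hydrogen member has none. The trifluoroacetyl member also has a second carbonyl, with the ring carbon between it and C5.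

Two questions are open for anyone planning to work with these rings. Does a group at this position change the barrier, and by how much? And does anything around the silicon change from member to member?

To read the heights on one scale: energies are given in electronic energy at ωB97M-V/def2-TZVP//B3LYP-D3(BJ)/def2-SVP in the gas phase, unless something else is named, and a barrier is counted from the reactant at its lowest located minimum. Set the hydrogen member beside the cyanomethyl member, and the barrier in electronic energy above the reactant at its lowest located minimum at ωB97M-V/def2-TZVP//B3LYP-D3(BJ)/def2-SVP in the gas phase for the hydrogen member, 24.2 kcal/mol, is lower than that for the cyanomethyl member, 25.4 kcal/mol. Now the trifluoromethyl and trifluoroacetyl members, with their shared three-fluorine end: the barrier in electronic energy above the reactant at its lowest located minimum at ωB97M-V/def2-TZVP//B3LYP-D3(BJ)/def2-SVP in the gas phase for the trifluoromethyl member, 25.1 kcal/mol, and that for the trifluoroacetyl member, 25.9 kcal/mol, are about the same. The spread comes out as a range of 1.7 kcal/mol between the lowest and the highest value of the barrier in electronic energy above the reactant at its lowest located minimum at ωB97M-V/def2-TZVP//B3LYP-D3(BJ)/def2-SVP in the gas phase in the series.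

A synthetic chemist next looks at where the step ends up. The product of the hydrogen member is `C[Si:9](C)(C)[O:4][C:5]1=[N:6]CCC1`, with silicon on O4 and the ring nitrogen double-bonded to C5. Does the reaction energy go along with the barrier here? In rising order of the reaction energy in electronic energy between the separate, relaxed molecules of the two sides at ωB97M-V/def2-TZVP//B3LYP-D3(BJ)/def2-SVP in the gas phase: the trifluoromethyl member, 3.6 kcal/mol, and the trifluoroacetyl member, 4.0 kcal/mol, and the cyanomethyl member, 4.1 kcal/mol, and the hydrogen member, 4.3 kcal/mol, about the same.

That leaves the saddle point itself, where silicon is on its way between the two atoms. For what comes now, charges are IAO charges and bond orders are Wiberg bond orders in the IAO basis, at B3LYP-D3(BJ)/def2-SVP. How far along the path does that point stand? The transition state is central in all four members.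

How far does Si9 stand from its old partner and its new one in each member? The optimised structures have lengths of 2.02 Å for Si9-O4 and 2.09 Å for Si9-N6 at the transition state of the hydrogen member and lengths of 2.05 Å for Si9-O4 and 2.09 Å for Si9-N6 at the transition state of the trifluoromethyl member. The remaining two structures have lengths of 2.04 Å for Si9-O4 and 2.12 Å for Si9-N6 at the transition state of the trifluoroacetyl member and lengths of 2.03 Å for Si9-O4 and 2.12 Å for Si9-N6 at the transition state of the cyanomethyl member.

What about the charges on the atoms involved? For Si9, the atom on the move, the calculation has a charge of 1.21 e on Si9 at the transition state of the hydrogen member and a charge of 1.21 e on Si9 at the transition state of the trifluoromethyl member. The other two members carry a charge of 1.22 e on Si9 at the transition state of the trifluoroacetyl member and a charge of 1.21 e on Si9 at the transition state of the cyanomethyl member.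

O4 is the atom receiving the silicon. Its figures are a charge of -0.53 e on O4 at the transition state of the hydrogen member and a charge of -0.52 e on O4 at the transition state of the trifluoroacetyl member, and the remaining pair has a charge of -0.53 e on O4 at the transition state of the cyanomethyl member and a charge of -0.52 e on O4 at the transition state of the trifluoromethyl member.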